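How high is the barrier for this ring? Start with the drawing.

`O(C)c1cc(-c2nc(-c3ccccc3)c([nH]2)-c2cccs2)cc(OC)c1O[C:4]([N:7]1[C@H:3]([CH2:10]C)[CH2:6][CH2:2][CH2:1][C@H:5]1[CH2:8]C)=[O:9]`

OrbMol v2 (a neural network potential) gave geometries and energies. Read the moving atoms off the drawing: C5-C1-C2-C6-C3-N7 is a six-membered ring, closed by the bond from N7 back to C5. Ethyl groups sit on C3 and C5, beginning at C10 and C8, and N7 carries C4, which bears O9 and an oxygen leading out to the aryl rings. The step is a piperidine ring leaving its chair. Before any energy appears, follow a forecast made from the drawing and the motion alone.

The forecaster began at N7, reasoning that the carbamate held this nitrogen nearly planar and kept its carbonyl plane roughly in the mean plane around N7. On that reading, an equatorial group on C3 or C5 pressed against a carbamate oxygen, while an axial group escaped the clash. With the ethyl groups trans, the forecaster saw that each chair had to carry one of them equatorial, which left the starting chair and its ring-flipped partner both strained. A move toward a twist-boat let C5 swing its ethyl group pseudo-axial while C3 kept its own roughly axial, and the forecaster took that relief to place the twist-boat only slightly above the chair. The barrier, the forecaster reasoned, came from a half-chair-like top with torsions eclipsed around C1, C2 and C6. The nitrogen had already flattened part of the ring, the relief at C8 began before the top, and the aryl part lay too far away to matter, so the forecaster committed to a figure moderately below that of a plain six-membered ring.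

Now turn to the calculation. A chair lies at the start and a twist-boat at the end. In the chair, C8 on C5 is equatorial and C10 on C3 is axial. A chair with an axial group need not be the lower of the ring's two chairs. The measure is gas-phase electronic energy, from the starting form. The ring crosses an 8.0 kcal/mol barrier. The path started from one starting conformer. For the barrier the guess, 8.0 kcal/mol, equals what was computed. The second minimum sits 1.0 kcal/mol above the first. The twist-boat faces a barrier of 7.0 kcal/mol for the way back. At the top of the barrier the total pucker of the ring comes to 0.58 Å; it is 0.58 Å in the chair and 0.80 Å in the twist-boat. The potential mimics ωB97M-V/def2-TZVPD. In the chair the total of the bond angles around N7 is about 350°, at the top of the barrier 355°, in the twist-boat about 355°. The departure from flat about N7-C4 measures about 10° at the top of the barrier. This is the first leg of a ring inversion; the way on to the other chair was not computed.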